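The groups on and next to the reacting atoms can be read straight from the reaction as drawn: `CC(C)OC(=O)[CH:7]=[CH2:3].C[C:2](=[O:5])[O:6][OH:10]>>CC(C)OC(=O)[C@@H:7]1[CH2:3][O:10]1.C[C:2]([OH:5])=[O:6]`. As drawn, from left to right, this step is an epoxidation of an alkene by a peracid (the Prilezhaev reaction). The alkene is the isopropyl ester of acrylic acid, and its double bond joins C7 and C3. C7 carries one hydrogen and the carbonyl carbon of the ester group, while C3 is a methylene end with two hydrogens and no other substituent. The peracid is peracetic acid, with a methyl group on the carbonyl carbon C2. C2 holds the double-bonded oxygen O5 and the single-bonded oxygen O6; O6 is joined to O10, and O10 carries the hydrogen H10. The atom transferred to the alkene is O10, the outer oxygen of the peroxide link. On the peracid side, O10-O6 breaks and O10-H10 breaks. H10 stays with the acid fragment: H10-O5 forms on the carbonyl oxygen of the peracid. C2-O5 drops to a single bond and O6-C2 rises to a double bond, which moves the carbonyl position from O5 to O6. On the alkene side, C3-O10 forms, C7-O10 forms, and C3-C7 drops to a single bond. The isopropyl group and the methyl group carry no changed bond. New in the epoxide product is a three-membered ring of two carbons and one oxygen. C7 now bears the ring oxygen, one hydrogen and the ester group, and it is drawn as a stereocentre of one configuration; C3 bears the ring oxygen and two hydrogens. The second product is acetic acid, whose hydroxyl oxygen is O5 and whose carbonyl oxygen is O6. Geometries from B3LYP-D3(BJ)/def2-SVP; on them electronic energies in the gas phase, barriers from the separated molecules. +1.6 kcal/mol: by so much this step's barrier moves from B3LYP-D3(BJ)/def2-SVP, 16.0 kcal/mol, to B3LYP-D3(BJ)/def2-TZVP, 17.6 kcal/mol. That move has a median of +1.9 kcal/mol in its class (176 steps computed alike) and runs from +0.8 kcal/mol to +3.0 kcal/mol in eight of ten: this step lies inside that span. What to allow for on a next step of this class computed alike: 1.1 kcal/mol around the barrier at B3LYP-D3(BJ)/def2-SVP with the class's median added, as in eight of ten or more of these steps. For this step the sum is 17.9 kcal/mol and the barrier at B3LYP-D3(BJ)/def2-TZVP 17.6 kcal/mol: 0.3 kcal/mol apart, within the allowance; taken as it is, the barrier at B3LYP-D3(BJ)/def2-SVP misses that at B3LYP-D3(BJ)/def2-TZVP by 1.6 kcal/mol; this step is one of the 176 steps counted.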